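The bonds to be made and changed carry their atom labels in this scheme: `[N-:6]=[N+:1]=[O:5].CO[C:8]1=[CH:4]CCCC1>>CO[C@:8]12CCCC[C@H:4]1[N:6]=[N:1][O:5]2`. The step drawn here, read from left to right, is a 1,3-dipolar cycloaddition of nitrous oxide to an alkene. Two bonds form, O5-C8 and N6-C4. O5-C8 joins the oxygen of nitrous oxide to the ring carbon that carries the methoxy group. N6-C4 joins the terminal nitrogen to the other alkene carbon, the one that carries a hydrogen. Two drawn double bonds are used up in the process: O5-N1 drops to a single bond, and C8-C4 drops to a single bond.

Nitrous oxide, `[N-:6]=[N+:1]=[O:5]`, is a chain of three atoms with N1 in the middle. N1 carries the formal plus charge, N6 carries the formal minus charge, and O5 carries none. The partner, `CO[C:8]1=[CH:4]CCCC1`, is a six-membered carbon ring with one double bond, C8-C4. C8 carries the methoxy group and one ring methylene, and C4 carries one hydrogen and one ring methylene. The ring has four methylene groups in all, and none of them has a bond on the list of changes. N6-N1 is drawn as a double bond on both sides of the arrow.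

The product, `CO[C@:8]12CCCC[C@H:4]1[N:6]=[N:1][O:5]2`, has a new five-membered ring of O5, C8, C4, N6 and N1, fused to the old six-membered ring along C8-C4. The formal charges are gone. C8 now bears two oxygens, the methoxy oxygen and the ring oxygen O5, while C4 bears N6 and keeps its hydrogen. Each of these two carbons is drawn as a stereocentre.

Barriers from the separated molecules, in electronic energy, in the gas phase, on geometries optimised at B3LYP-D3(BJ)/def2-SVP. 32.1 kcal/mol at M06-2X/def2-TZVP, 29.0 kcal/mol at ωB97M-V/def2-TZVP: this step's barrier moves by -3.1 kcal/mol between the two. The 75 steps of its class computed alike show -3.1 kcal/mol in the median for that change, eight of ten between -3.5 kcal/mol and -2.7 kcal/mol: this step lies inside that span. For a next step of this class computed alike: add the class's median to the barrier at M06-2X/def2-TZVP and allow for 0.4 kcal/mol: in eight of ten or more of these steps the sum lay that near the barrier at ωB97M-V/def2-TZVP. For this step the sum is 29.0 kcal/mol and the barrier at ωB97M-V/def2-TZVP 29.0 kcal/mol: 0.0 kcal/mol apart, within the allowance; with nothing added the two barriers lie 3.1 kcal/mol apart; this step is itself among the 75 steps counted.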